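I start with what is drawn. One partner is `COc1cccc([N:9]=[N+:3]=[N-:4])c1`. N9 is the nitrogen on the aryl ring, and that ring carries a methoxy group meta to the chain of three nitrogens. N3 stands in the middle of the chain and carries the formal plus charge. N4 stands at the open end of the chain and carries the formal minus charge. The other partner is `O=[N+]([O-])[CH:6]=[CH2:1]`. C6 carries the nitro group. C1 is the methylene end of the double bond and carries only hydrogens. So one carbon of the alkene has a substituent and the other has none.

The drawn product is `COc1cccc([N:9]2[N:3]=[N:4][CH2:1][C@@H:6]2[N+](=O)[O-])c1`. I read the connections off it. N9 still holds the aryl ring and is now bonded to N3 and C6. N4 is bonded to N3 and C1. C6 keeps the nitro group. The ring runs N9, N3, N4, C1, C6. That makes a five-membered ring in the product.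

I commit to the bond list. Two bonds form, N9-C6 and N4-C1. C6-C1 drops to a single bond. N9-N3 drops to a single bond. So N9 pairs with the carbon that bears the nitro group, and N4 pairs with the methylene end.

As drawn, from left to right, this step is a 1,3-dipolar cycloaddition of an azide to an alkene.

Bond orders are Wiberg bond orders in the IAO basis. Unless something else is named, barriers are counted from the complex of the two partners and given in electronic energy, in the gas phase, at B3LYP-D3(BJ)/def2-SVP.

Where on the path does the transition state lie? The transition state is reached at 47% of the stretch of the path in which the bonds change. I look at N9-C6 and N4-C1 there. The point at 47% of the stretch of the path in which the bonds change has an electronic energy at B3LYP-D3(BJ)/def2-SVP in the gas phase of 19.2 kcal/mol above the complex of the two partners, with 2.18 Å for N9-C6 (bond order 0.31), 1.97 Å for N4-C1 (0.46).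

How high is that climb? The calculation gives a barrier of 19.2 kcal/mol above the complex of the two partners, in electronic energy at B3LYP-D3(BJ)/def2-SVP in the gas phase. Beside it stands a barrier of 23.0 kcal/mol above the complex of the two partners, in electronic energy at ωB97M-V/def2-TZVP//B3LYP-D3(BJ)/def2-SVP in the gas phase.

Is the transition state early or late? Early or late is judged here by the bond orders: on average the two forming bonds have come 38% of their way at the transition state (early under 40%, late over 60%), which makes it early; the place on the way, in per cent of the stretch, is a second measure. The path has a single stage.

Now I turn back to N9-C6 and N4-C1. The point at 97% of the stretch of the path in which the bonds change has an electronic energy at B3LYP-D3(BJ)/def2-SVP in the gas phase of 9.1 kcal/mol below the complex of the two partners, with 1.57 Å for N9-C6 (bond order 0.91), 1.49 Å for N4-C1 (0.98). The path goes on beyond the point at 97% of that stretch: the energy there is still 10.6 kcal/mol above the minimum at the product end of the path. The calculation puts the step at a -19.7 kcal/mol reaction energy between the minima at the two ends of the path, in electronic energy at B3LYP-D3(BJ)/def2-SVP in the gas phase.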